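Which bonds change in `C[Si](C)(C)O[CH:2]1[CH2:6][C:7](=O)[CH2:5]1>>C[Si](C)(C)O[CH:2]=[CH2:5].O=[C:7]=[CH2:6]`, and what barrier does this step have in two kinds of calculation? In the reactant `C[Si](C)(C)O[CH:2]1[CH2:6][C:7](=O)[CH2:5]1`, C2 bears a trimethylsilyloxy group and one hydrogen, C7 is the carbonyl carbon, and C5 and C6 are methylene groups. Each methylene carbon is bonded to both C2 and C7, which places the oxygen substituent and the carbonyl group on the two carbons that share no bond. The step drawn here, read from left to right, is a [2+2] cycloreversion of a cyclobutanone to a ketene and an alkene. C6-C2 breaks, and C5-C7 breaks; these two bonds of the cyclobutanone share no atom. C2-C5 rises to a double bond in the alkene `[CH2:5]=[CH:2]O[Si](C)(C)C`, where C2 now bears the trimethylsilyloxy group, one hydrogen and a doubly bonded C5, and C5 is a terminal methylene carbon. C6-C7 rises to a double bond in the ketene `[CH2:6]=[C:7]=O`, where C7 now bears two double bonds, one to oxygen and one to C6, and C6 is a terminal methylene carbon. Electronic energies in the gas phase, barriers from the reactant at its lowest located minimum; both levels on geometries from B3LYP-D3(BJ)/def2-SVP. At B3LYP/def2-SVP this step's barrier is 39.5 kcal/mol, at B3LYP-D3(BJ)/def2-SVP 38.6 kcal/mol: a move by -0.9 kcal/mol. The moves of 53 steps computed alike in its class have the median -0.7 kcal/mol; eight of ten of those steps lie between -1.2 kcal/mol and -0.3 kcal/mol: this step lies inside that span. For a next step computed alike expect the barrier at B3LYP-D3(BJ)/def2-SVP within 0.5 kcal/mol of its barrier at B3LYP/def2-SVP plus the class's median: eight of ten or more of the steps counted came within the allowance. Left as it stands, this step's 39.5 kcal/mol at B3LYP/def2-SVP lies 0.9 kcal/mol from its barrier at B3LYP-D3(BJ)/def2-SVP; once the median is added the distance is 0.2 kcal/mol (the sum: 38.8 kcal/mol): within the allowance. This step is itself among the 53 steps counted.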